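Notes on one step, to myself. Start with the drawing: `CCC[CH:1]=[O+:5][BH3-:8]>>CCC[CH2:1][O:5][BH2:8]`. On the left, C1 carries a propyl chain and one hydrogen and is double-bonded to O5. O5 bears a formal plus charge and is bonded to B8, which bears a formal minus charge and three hydrogens, one of them H8. On the right, the former H8 sits on C1, C1 has two hydrogens besides the propyl chain, and O5 and B8 carry no formal charge. Reading across, H8-C1 forms, B8-H8 breaks, and C1-O5 drops to a single bond. The step drawn here, read from left to right, is a hydride shift from boron to carbon in the Lewis adduct of a borane and a carbonyl compound.

What I want pinned down is what "the barrier" of this one saddle point actually is. How high does it come out? Does the number move when I swap the kind of energy? Does it move when I keep the geometries and swap the level? And where does the step end?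

Convention, written down once before any energy: barriers are counted from the reactant at its lowest located minimum; unless something else is named they are given in electronic energy, in the gas phase, at ωB97M-V/def2-TZVP//B3LYP-D3(BJ)/def2-SVP. For this step, the calculation finds a barrier in electronic energy above the reactant at its lowest located minimum at ωB97M-V/def2-TZVP//B3LYP-D3(BJ)/def2-SVP in the gas phase that comes to 14.1 kcal/mol.

Now the ladder of energy kinds, one rung at a time, starting from that bare electronic number. The first rung holds a barrier in electronic energy with zero-point energy above the reactant at its lowest located minimum at ωB97M-V/def2-TZVP//B3LYP-D3(BJ)/def2-SVP in the gas phase that comes to 13.2 kcal/mol. Going from electronic energy to electronic energy with zero-point energy at B3LYP-D3(BJ)/def2-SVP in the gas phase moves the barrier, counted from the reactant at its lowest located minimum, by 0.9 kcal/mol, which counts as about the same. The enthalpy of activation is the heat the system must take up at constant pressure to get from the reactant to the saddle point. The next rung holds a barrier in enthalpy above the reactant at its lowest located minimum at ωB97M-V/def2-TZVP//B3LYP-D3(BJ)/def2-SVP in the gas phase that comes to 12.9 kcal/mol. Going from electronic energy to enthalpy at B3LYP-D3(BJ)/def2-SVP in the gas phase lowers the barrier, counted from the reactant at its lowest located minimum, by 1.2 kcal/mol. Free energy comes after that, and here the step has a barrier in free energy (harmonic, 1 atm) above the reactant at its lowest located minimum at ωB97M-V/def2-TZVP//B3LYP-D3(BJ)/def2-SVP in the gas phase that comes to 13.6 kcal/mol. Going from electronic energy to free energy (harmonic, 1 atm) at B3LYP-D3(BJ)/def2-SVP in the gas phase moves the barrier, counted from the reactant at its lowest located minimum, by 0.5 kcal/mol, which counts as about the same. Switching the treatment of the low modes, I get a barrier in free energy (low modes after Grimme, 1 atm) above the reactant at its lowest located minimum at ωB97M-V/def2-TZVP//B3LYP-D3(BJ)/def2-SVP in the gas phase that comes to 13.6 kcal/mol. Then the standard state: the two figures left are a barrier in free energy (harmonic, 1 M) above the reactant at its lowest located minimum at ωB97M-V/def2-TZVP//B3LYP-D3(BJ)/def2-SVP in the gas phase that comes to 13.6 kcal/mol and a barrier in free energy (low modes after Grimme, 1 M) above the reactant at its lowest located minimum at ωB97M-V/def2-TZVP//B3LYP-D3(BJ)/def2-SVP in the gas phase that comes to 13.6 kcal/mol.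

Now I keep the same geometries and swap the level of theory, one more knob to turn. On the geometries optimised at B3LYP-D3(BJ)/def2-SVP, the saddle point's and those of the minima on both sides, the barrier in electronic energy above the reactant at its lowest located minimum in the gas phase comes to 15.6 kcal/mol at B3LYP-D3(BJ)/def2-SVP, 13.9 kcal/mol at M06-2X/6-311+G(d,p), 14.3 kcal/mol at PBE0-D3(BJ)/def2-SVP, 14.4 kcal/mol at ωB97X-D/def2-TZVP and 14.1 kcal/mol at ωB97M-V/def2-TZVP. Taking the geometry's own level as reference, going from B3LYP-D3(BJ)/def2-SVP to M06-2X/6-311+G(d,p)//B3LYP-D3(BJ)/def2-SVP, in electronic energy in the gas phase, lowers the barrier, counted from the reactant at its lowest located minimum, by 1.7 kcal/mol. Next, going from B3LYP-D3(BJ)/def2-SVP to PBE0-D3(BJ)/def2-SVP//B3LYP-D3(BJ)/def2-SVP, in electronic energy in the gas phase, lowers the barrier, counted from the reactant at its lowest located minimum, by 1.3 kcal/mol. And going from B3LYP-D3(BJ)/def2-SVP to ωB97X-D/def2-TZVP//B3LYP-D3(BJ)/def2-SVP, in electronic energy in the gas phase, lowers the barrier, counted from the reactant at its lowest located minimum, by 1.2 kcal/mol.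

Last question: where the step leads. The step has a reaction energy of -35.2 kcal/mol in electronic energy between the minima at the two ends of the path at B3LYP-D3(BJ)/def2-SVP in the gas phase. It also has a reaction energy of -35.2 kcal/mol in electronic energy between the minima at the two ends of the path at ωB97M-V/def2-TZVP//B3LYP-D3(BJ)/def2-SVP in the gas phase.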